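Question: for the step drawn below, how high is the barrier, how long are the changing bonds at the transition state, and what does that transition state look like?

A forecaster working blind could see the structures, the bonds that change, the level and the medium, but it could see no number of the calculation. The reaction as drawn is `COc1ccc(-c2ccc[c:6]([C:3](=O)[N:1]=[N+:9]=[N-:4])c2)cc1>>COc1ccc(-c2ccc[c:6]([N:1]=[C:3]=O)c2)cc1.[N:9]#[N:4]`. The step drawn here, read from left to right, is a Curtius rearrangement.

Reading the structures comes next. The carbonyl carbon C3 is bonded to the ring carbon C6 and to N1, the inner nitrogen of the azide chain N1, N9, N4. The ring that holds C6 carries a methoxyphenyl group in the position meta to C6. From left to right C6-N1 forms, while C6-C3 and N1-N9 break. C3-N1 rises to a double bond and N9-N4 to a triple bond, and N9 and N4 leave as dinitrogen.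

The forecaster reasoned that the methoxy group would donate electron density toward the ring of C6. It thought that the meta attachment would damp this effect. The forecaster pictured a bridged transition state with some positive charge on C6. It reasoned that extra electron density on C6 would stabilise that charge. The forecaster expected a barrier slightly below that of unsubstituted benzoyl azide. For the geometry, the forecaster expected C6-C3 to be stretched only in part at the transition state. It expected N1-N9 to be lengthened substantially there. The forecaster reasoned that the migration would be incomplete at that point and that the leaving group would still be present. The forecaster concluded that the transition state should be central, with the loss of dinitrogen leading and the migration following.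

The answer begins with the height of the step. Throughout, the level is ωB97M-V/def2-TZVP//B3LYP-D3(BJ)/def2-SVP in the gas phase and the energies are given in electronic energy, unless something else is named; a barrier is counted from the minimum at the reactant end of the path. The calculation gives a barrier of 31.7 kcal/mol in electronic energy above the minimum at the reactant end of the path at ωB97M-V/def2-TZVP//B3LYP-D3(BJ)/def2-SVP in the gas phase. The blind forecast of 27.0 kcal/mol for the barrier in electronic energy above the minimum at the reactant end of the path at ωB97M-V/def2-TZVP//B3LYP-D3(BJ)/def2-SVP in the gas phase lies 4.7 kcal/mol under the calculated value. For the step as a whole, it gives a reaction energy of -54.3 kcal/mol in electronic energy between the minima at the two ends of the path at ωB97M-V/def2-TZVP//B3LYP-D3(BJ)/def2-SVP in the gas phase.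

The geometry comes next, beginning with the bond to the migrating carbon. The optimised structures show C6-C3 at 1.49 Å at the reactant end of the path and C6-C3 at 1.56 Å at the transition state. The forecast of 1.90 Å for C6-C3 is 0.34 Å longer than the calculated value.

The bond to the departing nitrogens is the second length to ask about. Here the path has N1-N9 at 1.24 Å at the reactant end of the path and N1-N9 at 1.76 Å at the transition state. The forecast of 1.70 Å for N1-N9 is 0.06 Å shorter than the calculated value and counts as a hit.

The new bond to the migrating carbon completes the lengths. The computed path has C6-N1 at 2.12 Å and C6-N1 at 1.39 Å at the product end of the path.

The last part of the question concerns the look of the transition state, and this needs a measure of bonding. Here, the bond orders are of Wiberg's kind, in the IAO basis and the charges are IAO charges, at B3LYP-D3(BJ)/def2-SVP. The two bonds that break show a bond order of 0.80 for C6-C3 at the transition state and a bond order of 0.52 for N1-N9. The new bond has a bond order of 0.18 for C6-N1. Beside these stand a bond order of 1.41 for C3-N1 and a bond order of 2.85 for N9-N4.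

Set against the product, the three bonds that form or break can each be placed on their way. N1-N9 has covered 64% of the way to its product bond order at the transition state. C6-C3 has covered 21% of the way to its product bond order, and C6-N1 has covered 16% of the way to its product bond order. On average the three forming and breaking bonds stand at 34% of their change in bond order. The blind forecast that the transition state would be central does not hold: this is an early transition state.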